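Start with the bonds to be made and broken, named by their atom labels, on the drawing itself: `C[C:10](=[O:9])[C:6](c1ccccn1)=[C:5]=[O:4].C[C:7]#[CH:8]>>C[c:10]1[o:9][c:7](C)[cH:8][c:5](=[O:4])[c:6]1-c1ccccn1`. As drawn, from left to right, this step is a [4+2] cycloaddition of an alpha-oxoketene with an alkyne to a 4H-pyran-4-one. Two bonds are new on the product side, O9-C7 and C5-C8. No pair of atoms bonded on the left comes apart on the right: what is lost elsewhere is a double or triple bond that ends up as a bond of lower drawn order. The left side holds two molecules. One is a ketene whose C6 end carries an acetyl group and a pyridine ring, attached through the ring carbon next to the pyridine nitrogen. In that molecule O9 is the acetyl oxygen, C10 the acetyl carbonyl carbon and C5 the central ketene carbon. The other molecule is propyne, a terminal alkyne: C7 is the inner alkyne carbon and bears a methyl group, and C8 is the end carbon and bears a hydrogen. The right side is one molecule, a pyranone, whose six-membered ring contains one oxygen and a ring ketone. O9 is that ring oxygen, and C5 is the ketone carbon of the ring. The C7-C8 triple bond drops to a double bond. O9-C10 drops to a single bond, and C6-C5 drops to a single bond as well. C10-C6 rises to a double bond. The level is B3LYP-D3(BJ)/def2-SVP in the gas phase, for geometries and harmonic frequencies too; both reaction energies are differences between the separate, relaxed molecules of the two sides, product side less reactant side; in this class two molecules become one; 298.15 K, every species an ideal gas at 1 atm. The correction of this step is +18.6 kcal/mol: its reaction energy is -62.1 kcal/mol in electronic energy and -43.5 kcal/mol in free energy. By itself the entropy term is +14.8 kcal/mol: of two molecules' translation and rotation only one molecule's is left in the product; the remaining +3.8 kcal/mol of the correction comes from zero-point energy and thermal enthalpy. Class aside, over 22,021 computed steps in which two molecules become one, none larger than 28 non-hydrogen atoms, the corrections centre on a median of +18.1 kcal/mol, with four in five between +16.1 kcal/mol and +19.7 kcal/mol; without a class to go by, the estimate is the electronic reaction energy plus 18.1 kcal/mol, give or take 2.0 kcal/mol. The margin is too narrow for some kinds of joining, though, whose correction is only about 15 kcal/mol. Narrowed to this class (277 counted steps) the median correction is +18.8 kcal/mol and four in five fall between +17.5 kcal/mol and +20.1 kcal/mol; this step lies inside that range. For a further step of the class: add 18.8 kcal/mol to its electronic reaction energy to obtain the one in free energy; margin 1.3 kcal/mol, as far as that range reaches from the median; what the margin covers is the correction's spread, not the error of a reaction energy. This step by the coarser rule: -44.0 kcal/mol, against -43.5 kcal/mol from the calculation, a gap of 0.5 kcal/mol, inside that rule's margin of 2.0 kcal/mol. Worked with the class's median, -62.1 kcal/mol plus 18.8 kcal/mol comes to -43.3 kcal/mol, 0.2 kcal/mol from the computed -43.5 kcal/mol, inside the class's margin of 1.3 kcal/mol; the nearer estimate is the class's.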